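Which bonds have to be made and broken in `C/[N:7]=[C:6](\C)[O:4][C:9](=O)C1CC1>>C[N:7]([C:6](C)=[O:4])[C:9](=O)C1CC1`?

N7-C9 has to form and O4-C9 has to break. The step drawn here, read from left to right, is a Mumm rearrangement. The reacting part of the molecule on the left is an open chain with O4 between two carbons. One of them, C6, carries a methyl group and is joined by a double bond to N7, and N7 carries a methyl group of its own. The other, C9, is a carbonyl carbon with a cyclopropyl group as its third substituent. On this side N7 has two carbon neighbours, its methyl carbon and C6, and O4 has two as well, C6 and C9.

The molecule on the right is an imide: N7 is bonded to three carbons, namely its methyl carbon, C6 and C9. C6 and C9 are both carbonyl carbons here. C6 belongs to an acetyl group, and C9 to a cyclopropanecarbonyl group. O4 has a single neighbour, C6, and is the oxygen of the acetyl group. Between the two sides, C9 passes from O4 to N7. C6-O4 rises to a double bond, and C6-N7 drops to a single bond.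

Reaction energies are differences between the reactant and the product, each at its lowest located minimum; the geometries come from B3LYP-D3(BJ)/def2-SVP and stay the same at both levels; the comparison is of electronic energies in the gas phase. At B3LYP-D3(BJ)/def2-SVP this step's reaction energy is -18.6 kcal/mol; at B3LYP-D3(BJ)/def2-TZVP it is -16.0 kcal/mol: the reaction energy shifts by +2.6 kcal/mol. Among the 155 steps counted for this class, the shift has its median at +2.1 kcal/mol; +1.2 kcal/mol to +2.9 kcal/mol holds eight of ten; this step, one of those counted, lies inside that span. As to a further step of the class, add 2.1 kcal/mol to its reaction energy at B3LYP-D3(BJ)/def2-SVP to estimate the one at B3LYP-D3(BJ)/def2-TZVP, allowing 0.9 kcal/mol, as far as that span reaches from the median; the margin tells how well the one level can stand in for the other in this class, not how accurate either is. Applied to this step, the rule turns -18.6 kcal/mol into -16.5 kcal/mol (plus 2.1 kcal/mol); the calculation at B3LYP-D3(BJ)/def2-TZVP has -16.0 kcal/mol; the difference, 0.5 kcal/mol, is inside the margin; without the median shift the two values lie 2.6 kcal/mol apart.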